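`c1ccc([CH:2]=[N+:9]=[N-:6])cc1.CS[C:3]#[C:7]C>>CS[C:3]1=[C:7](C)[N:6]=[N:9][C@@H:2]1c1ccccc1`

`CN(C)C(=O)[CH:2]=[N+:9]=[N-:6].CS[C:3]#[C:7]C>>CS[C:3]1=[C:7](C)[N:6]=[N:9][C@H:2]1C(=O)N(C)C`

One class holds both reactions shown: taken from left to right as drawn, either one is a 1,3-dipolar cycloaddition of a diazo compound to an alkyne.

The alkyne is common to both reactions: C3 carries a methylthio group, C7 carries a methyl group, and a triple bond joins C3 to C7. On the left-hand side, the phenyl member and the dimethylcarbamoyl member each pair this alkyne with a diazo compound, a chain of C2, N9 and N6 in which C2 carries one hydrogen and the varied group, N9 a formal positive charge and N6 a formal negative charge. The right-hand side of each member is a single molecule without formal charges, containing a ring of five atoms in the sequence C2, C3, C7, N6, N9. Two bonds are new there: C2-C3 and N6-C7. The C2-N9 double bond drops to a single bond, and C3-C7 is a double bond on the right-hand side. The one group that is changed is the substituent on C2: a phenyl group in the phenyl member and a dimethylcarbamoyl group, attached through its carbonyl carbon, in the dimethylcarbamoyl member. On both sides of each reaction, this group sits directly on C2, an atom whose bonds change.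

Both reaction energies are defined alike: the difference between the separate, relaxed molecules of the two sides, with the left-hand side subtracted; reactants and products keep their gas-phase structures, and the solvent model is applied to these in a single-point calculation; reaction energies are ranked with their signs, the more negative being the lower, and not ranked at 1.0 kcal/mol or less apart; the level B3LYP-D3(BJ)/def2-SVP and electronic energy are common to the four reaction energies.

In the gas phase the reaction energy of the phenyl member is -51.6 kcal/mol and that of the dimethylcarbamoyl member -51.8 kcal/mol; neither is named as the lower, since 0.2 kcal/mol is too close to call.

The phenyl member's reaction energy in a conductor-like polarizable continuum model of toluene amounts to -52.2 kcal/mol, the dimethylcarbamoyl member's to -51.1 kcal/mol; the difference comes to 1.1 kcal/mol, and the lower value belongs to the phenyl member.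

The dimethylcarbamoyl member's reaction energy less the phenyl member's equals the energy of an exchange on paper, in which the dimethylcarbamoyl member's reaction runs forwards and the phenyl member's backwards.

On going from the gas phase to the conductor-like model of toluene the reaction energy of the phenyl member shifts by -0.6 kcal/mol, the one of the dimethylcarbamoyl member by +0.7 kcal/mol; the difference between the two changes by 1.3 kcal/mol, from -0.2 kcal/mol to +1.1 kcal/mol.

For this class the count runs over 329 pairs, which draw on 315 reactions: the median shift of a reaction energy is 0.5 kcal/mol in size, the median change of a difference 0.3 kcal/mol; eight in ten differences change by 0.8 kcal/mol or less; 261 pairs can be ranked in the gas phase, and in the conductor-like model of toluene the ranking is unchanged in 241, reversed in none and lost, as too close, in 20; this pair was itself counted.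

In the case of one more pair from this class, estimate the difference in the conductor-like model of toluene by the one in the gas phase; eight times out of ten the two lie within 0.8 kcal/mol; in 241 of the 261 ranked pairs the lower member stays the same; single reaction energies are shifted more, but less than twice as much: 0.5 kcal/mol against 0.3 kcal/mol in the median; the counts compare one setting with the other and give no verdict on the continuum model.

This pair's own difference changes by 1.3 kcal/mol between the two settings, outside the rule's 0.8 kcal/mol; the call is too close in the gas phase; in the conductor-like model of toluene the lower reaction energy belongs to the phenyl member.

How often such an estimate holds was counted on some computed cases of the class; for further cases it may hold less often.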